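The question is how high the barrier of the step `[CH2:3]=[O+:7][O-:1].CS(=O)(=O)[C:5](C)=[CH2:9]>>CS(=O)(=O)[C@@:5]1(C)[CH2:3][O:7][O:1][CH2:9]1` stands and what its transition state looks like. On seeing the structures the forecaster thought that the terminal oxygen O1 would act as the nucleophilic end of the three-atom unit.

The step drawn here, read from left to right, is a 1,3-dipolar cycloaddition of a carbonyl oxide to an alkene. Partner A is `[CH2:3]=[O+:7][O-:1]`, which bears O1, C3 and O7, and partner B is `[CH2:9]=[C:5](C)S(C)(=O)=O`, which bears C5 and C9. In partner A, C3 carries two hydrogens and is double-bonded to the central oxygen O7. O7 bears the positive formal charge and is bonded to O1, which bears the negative one. In partner B, C5 carries a methyl group and a methylsulfonyl group, while C9 is a bare methylene end. The two bonds that form are C3-C5 and O1-C9. C3-O7 drops to a single bond, and C5-C9 drops to a single bond. The product `CC1(S(C)(=O)=O)COOC1` holds a five-membered ring with two adjacent oxygen atoms.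

The forecaster reasoned that the sulfonyl group would draw electron density out of the double bond and leave C9 as the more electron-poor carbon. It reasoned that O1-C9 should be the more advanced of the two new bonds, with a nucleophilic oxygen meeting an electron-poor carbon. The forecaster expected C3-C5 to lag behind, since that bond would have to close at the carbon that would become quaternary. It expected the O1-C9 distance to be the shorter of the two at the transition state. The forecaster judged carbonyl oxides to be very reactive, and it expected a small frontier-orbital gap toward an alkene with this sulfonyl group. The electronic barrier should then be small. The forecaster concluded that the free-energy barrier should stem mainly from the entropy lost when two molecules unite. It pictured an early transition state, with both new bonds still long and both partners only slightly distorted.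

Now to the geometry. In the calculation the exo route has C3-C5 at 2.50 Å at the transition state, and the forecast of 2.45 Å for C3-C5 came out 0.05 Å too short, which counts as a hit. For the oxygen-carbon bond the same structure has O1-C9 at 2.25 Å; the forecast of 2.05 Å for O1-C9 came out 0.20 Å too short. The two new bonds end as C3-C5 at 1.55 Å at the product end of the path and O1-C9 at 1.42 Å.

Bond orders come next. Charges are IAO charges and bond orders are Wiberg bond orders in the IAO basis, at B3LYP-D3(BJ)/def2-SVP. On that scale the new bonds show a C3-C5 bond order of 0.19 at the transition state and an O1-C9 bond order of 0.24. Beside them stand a C3-O7 bond order of 1.45 and a C5-C9 bond order of 1.66. C3-C5 stands at 17% of its change in bond order, and O1-C9 stands at 20% of its change in bond order. At the transition state, O1-C9 and C3-C5 are about equally far along. On average the two forming bonds stand at 19% of their change in bond order at the transition state, and the blind forecast that the transition state would be early holds: the saddle point is early.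

The energies remain. The level is M06-2X/def2-TZVP//B3LYP-D3(BJ)/def2-SVP in the gas phase and the energies are given in free energy (harmonic, 1 M), unless something else is named; a barrier is counted from the separated molecules. The electronic distortion energy of partner A at B3LYP-D3(BJ)/def2-SVP in the gas phase, 2.8 kcal/mol, and that of partner B, 3.8 kcal/mol, are about the same. The same structure has an electronic interaction energy of -18.3 kcal/mol between the two distorted partners at the transition state at B3LYP-D3(BJ)/def2-SVP in the gas phase. For the step as a whole the calculation gives a -54.6 kcal/mol reaction energy in free energy (harmonic, 1 M) between the separate, relaxed molecules of the two sides at M06-2X/def2-TZVP//B3LYP-D3(BJ)/def2-SVP in the gas phase. As for the climb itself, with the saddle point and the minima on both sides kept as optimised at B3LYP-D3(BJ)/def2-SVP, the barrier in free energy (harmonic, 1 M) above the separated molecules in the gas phase comes to 6.2 kcal/mol at B3LYP-D3(BJ)/def2-TZVP, 7.0 kcal/mol at ωB97X-D/6-311+G(d,p), 3.5 kcal/mol at ωB97X-D/def2-SVP and 6.4 kcal/mol at M06-2X/def2-TZVP. The blind forecast of 13.0 kcal/mol for the barrier in free energy (harmonic, 1 M) above the separated molecules at M06-2X/def2-TZVP//B3LYP-D3(BJ)/def2-SVP in the gas phase came out 6.6 kcal/mol too high.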